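How do I read this reaction from its structures, and how high is its barrier?

Start from the groups drawn around the reacting atoms in `C[C:8]1=[C:11](c2cccc([N+](=O)[O-])c2)[CH2:3][CH:5]=[CH:10][CH2:4]1>>C[c:8]1[c:11](-c2cccc([N+](=O)[O-])c2)[cH:3][cH:5][cH:10][cH:4]1.[H][H]`. The step drawn here, read from left to right, is a loss of dihydrogen from a cyclohexa-1,4-diene to an arene.

The reactant `C[C:8]1=[C:11](c2cccc([N+](=O)[O-])c2)[CH2:3][CH:5]=[CH:10][CH2:4]1` is built on a six-membered carbon ring. That ring has two double bonds, C11-C8 and C10-C5, and two methylene carbons, C3 and C4, which stand opposite each other. C8 carries a methyl group. C11 carries a phenyl ring, and that phenyl ring has a nitro group meta to its link with C11. C3 is bonded to C11 and C5, while C4 is bonded to C8 and C10. The nitrophenyl-bearing carbon is therefore a direct neighbour of C3, and the methyl-bearing carbon is a direct neighbour of C4. C5 and C10 each carry one hydrogen and no other group.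

Each methylene carbon carries two hydrogens, and one from each takes part: H3 on C3 and H4 on C4. The C3-H3 bond breaks and the C4-H4 bond breaks. The new H3-H4 bond forms between those two hydrogens. Inside the ring, C3-C11, C3-C5, C4-C8 and C4-C10, all drawn single in the reactant, gain double-bond character. C11-C8 and C10-C5, drawn double in the reactant, give up double-bond character. No bond of the methyl group, the nitrophenyl ring or its nitro group stands among those that change.

What is new in `C[c:8]1[cH:4][cH:10][cH:5][cH:3][c:11]1-c1cccc([N+](=O)[O-])c1` is a benzene ring, in which C3 and C4 now bear one hydrogen each. The other product, `[H][H]`, is made of H3 and H4.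

Both barriers count from the reactant at its lowest located minimum, at B3LYP-D3(BJ)/def2-SVP, with geometries and harmonic frequencies of that level, as an ideal gas at 298.15 K and 1 atm; in this class one molecule passes through the saddle point. The Gibbs free energy of activation is the electronic barrier plus the changes in zero-point energy and thermal enthalpy, plus the entropy term, which is minus the temperature times the change in entropy. This reaction's barrier: 45.3 kcal/mol in electronic energy, 41.7 kcal/mol in free energy; the correction is -3.6 kcal/mol. Four in five of 74 counted reactions of the class show a correction from -4.3 kcal/mol to -3.5 kcal/mol, median -4.0 kcal/mol; here it lies inside that range. A margin of 0.5 kcal/mol around the electronic barrier less 4.0 kcal/mol took in at least four in five of these reactions: keep it for a further reaction. 45.3 kcal/mol less 4.0 kcal/mol leaves 41.3 kcal/mol; computed: 41.7 kcal/mol; the gap, 0.4 kcal/mol, lies inside the margin.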